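Notes for later. The bonds to make in `CC[C:2]([CH:5]=[CH2:4])=[CH2:8].CC/[CH:7]=[N:3]/C>>CC[C:2]1=[CH:5][CH2:4][N:3](C)[C@H:7](CC)[CH2:8]1` are C8-C7 and C4-N3. The drawing marks neither of the other changes as a cut bond: C7-N3 drops to a single bond, C8-C2 drops to a single bond, C5-C4 drops to a single bond, and C2-C5 rises to a double bond.

Reading the connectivity: C8 and C4 are the two ends of the diene `[CH2:4]=[CH:5][C:2](=[CH2:8])CC`, and C7 and N3 are the two atoms of the double bond in `CC/[CH:7]=[N:3]/C`. C8 joins C7, the carbon with the ethyl group. C4 joins N3, the nitrogen with the methyl group. The product `CC[C:2]1=[CH:5][CH2:4][N:3](C)[C@H:7](CC)[CH2:8]1` is a six-membered ring containing N3, with an ethyl group on C2 and another on the stereocentre C7.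

As drawn, from left to right, this step is a hetero-Diels-Alder reaction of a diene with a heterodienophile.

The geometries come from B3LYP-D3(BJ)/def2-SVP: the saddle point and the minima on both sides were optimised there, and every other level is a single point on them. At the saddle point the reacting atoms form a ring of six atoms, and its shape is exo, with ethyl as the reference group. What I want to pin down: how high is this barrier at the level of the geometries, what do the other levels give for this same saddle point, and how far does each lie from that reference?

The level is B3LYP-D3(BJ)/def2-SVP in the gas phase, the energies are given in electronic energy and a barrier is counted from the separated molecules, unless something else is named. The reference from the calculation is a 19.1 kcal/mol barrier at B3LYP-D3(BJ)/def2-SVP in the gas phase, in electronic energy, above the separated molecules. The single points start with a 20.9 kcal/mol barrier at M06-2X/6-31G(d)//B3LYP-D3(BJ)/def2-SVP in the gas phase, in electronic energy, above the separated molecules. Next comes a 19.8 kcal/mol barrier at PBE0-D3(BJ)/def2-TZVP//B3LYP-D3(BJ)/def2-SVP in the gas phase, in electronic energy, above the separated molecules. The third single point yields a 25.7 kcal/mol barrier at ωB97X-D/def2-TZVP//B3LYP-D3(BJ)/def2-SVP in the gas phase, in electronic energy, above the separated molecules.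

Now the other end of the step, in the same order of levels. The reference calculation has a -32.8 kcal/mol reaction energy at B3LYP-D3(BJ)/def2-SVP in the gas phase, in electronic energy, between the separate, relaxed molecules of the two sides. The single points begin with a -37.5 kcal/mol reaction energy at M06-2X/6-31G(d)//B3LYP-D3(BJ)/def2-SVP in the gas phase, in electronic energy, between the separate, relaxed molecules of the two sides. Next comes a -35.5 kcal/mol reaction energy at PBE0-D3(BJ)/def2-TZVP//B3LYP-D3(BJ)/def2-SVP in the gas phase, in electronic energy, between the separate, relaxed molecules of the two sides. The list closes with a -32.6 kcal/mol reaction energy at ωB97X-D/def2-TZVP//B3LYP-D3(BJ)/def2-SVP in the gas phase, in electronic energy, between the separate, relaxed molecules of the two sides.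

Back to the barrier, for the distance of each single point from the reference, in the same sequence. With B3LYP-D3(BJ)/def2-SVP as the reference, M06-2X/6-31G(d)//B3LYP-D3(BJ)/def2-SVP gives a barrier, counted from the separated molecules, that is 1.8 kcal/mol higher, in electronic energy in the gas phase. For the second single point, with B3LYP-D3(BJ)/def2-SVP as the reference, PBE0-D3(BJ)/def2-TZVP//B3LYP-D3(BJ)/def2-SVP moves the barrier, counted from the separated molecules, by no more than 0.7 kcal/mol, in electronic energy in the gas phase: the two values count as about the same. And for the third, with B3LYP-D3(BJ)/def2-SVP as the reference, ωB97X-D/def2-TZVP//B3LYP-D3(BJ)/def2-SVP gives a barrier, counted from the separated molecules, that is 6.6 kcal/mol higher, in electronic energy in the gas phase.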